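A: In `O=[C:1]1[CH:6]=[C:3](c2ccco2)[C@H:7]1F>>O=[C:1]=[CH:6]/[C:3](c1ccco1)=[CH:7]/F` the one bond that has to break is C1-C7. C1-C6 rises to a double bond, C3-C7 rises to a double bond, and C6-C3 drops to a single bond.

B: Read the two structures for me. Which atom carries what?

A: The left-hand structure, `O=[C:1]1[CH:6]=[C:3](c2ccco2)[C@H:7]1F`, is a four-membered ring with a ketone in it. In the labelled drawing, C1 carries the carbonyl oxygen, C3 carries the furan ring, and C7 carries the fluorine. C6 and C7 each have one hydrogen. The double bond of the ring runs between C6 and C3.

B: And the right-hand structure?

A: In `O=[C:1]=[CH:6]/[C:3](=[CH:7]/F)c1ccco1` the four-membered ring is gone and an open chain stands in its place. C1 has double bonds to oxygen and to C6. C6 has a single bond to C3, and C3 has a double bond to C7. C3 still carries the furan ring, and C7 still carries the fluorine, at the other end of the chain. The atoms of the furan ring stand on none of the bonds that change.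

B: What do we call this step?

A: As drawn, from left to right, this step is an electrocyclic ring opening of a cyclobutenone to a vinylketene.

B: Then here is what stays open. Where on the path does the transition state lie, how high does it stand, and does the path stop anywhere on the way? How do the two ends compare in energy?

A: The bond to watch is C1-C7, the only one of the four that breaks. What follows is electronic energy at B3LYP-D3(BJ)/def2-SVP in the gas phase wherever nothing else is named, with each barrier counted from the minimum at the reactant end of the path. Bond orders are Wiberg bond orders in the IAO basis and charges are IAO charges.

B: Start partway up. What do length and bond order of C1-C7 look like there?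

A: 24% into the stretch of the path in which the bonds change, the electronic energy at B3LYP-D3(BJ)/def2-SVP in the gas phase stands at 11.7 kcal/mol above the minimum at the reactant end of the path; C1-C7 is 1.74 Å long (bond order 0.78).

B: At what place on the path has C1-C7 come halfway?

A: C1-C7 is half changed at 58% of the stretch of the path in which the bonds change.

B: And the saddle point itself, where does it lie?

A: The transition state comes at 63% of that stretch, and judged by how far the bond changes have come, the transition state is central.

B: What is left of C1-C7 at the top?

A: 63% into the stretch of the path in which the bonds change, the electronic energy at B3LYP-D3(BJ)/def2-SVP in the gas phase stands at 22.2 kcal/mol above the minimum at the reactant end of the path; C1-C7 is 2.12 Å long (bond order 0.40).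

B: How high is the climb from the left-hand minimum?

A: The climb comes out as a barrier in electronic energy above the minimum at the reactant end of the path at B3LYP-D3(BJ)/def2-SVP in the gas phase that comes to 22.2 kcal/mol. Beside it stands a barrier in electronic energy above the minimum at the reactant end of the path at ωB97M-V/def2-TZVP//B3LYP-D3(BJ)/def2-SVP in the gas phase that comes to 26.3 kcal/mol.

B: Does the path pause anywhere between the two ends?

A: The path runs in one stage.

B: Now look past the saddle point. What remains of C1-C7 at the last place where the bonds are still changing?

A: 97% into the stretch of the path in which the bonds change, the electronic energy at B3LYP-D3(BJ)/def2-SVP in the gas phase stands at 12.0 kcal/mol above the minimum at the reactant end of the path; C1-C7 is 2.47 Å long (bond order 0.09). At 97% of that stretch the path is not yet at its end: the energy there lies 11.6 kcal/mol above the minimum at the product end of the path. The calculation gives a 0.4 kcal/mol reaction energy in electronic energy between the minima at the two ends of the path at B3LYP-D3(BJ)/def2-SVP in the gas phase.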